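`ClC=[C:8]=[O:2].O=[C:5]=[CH:9]Br`

C9-C8 forms and C5-O2 forms, while C9-C5 drops to a single bond and C8-O2 drops to a single bond, in the reaction `ClC=[C:8]=[O:2].O=[C:5]=[CH:9]Br>>O=[C:5]1[O:2]/[C:8](=C\Cl)[C@@H:9]1Br`. Neither molecule loses an atom, and both are wholly contained in the product. The two reactants are chloroketene, `O=C=CCl`, and bromoketene, `O=C=CBr`. In chloroketene, written with labels as `ClC=[C:8]=[O:2]`, O2 is doubly bonded to C8, and C8 is doubly bonded to an unlabelled carbon that carries one hydrogen and the chlorine atom. C8 itself bears no substituent beyond these two double bonds. In bromoketene, written with labels as `O=[C:5]=[CH:9]Br`, an unlabelled oxygen is doubly bonded to C5, and C5 is doubly bonded to C9, which carries one hydrogen and the bromine atom. The bromine atom therefore sits directly on the reacting atom C9, whereas the chlorine atom stands one atom away from the reacting atom C8.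

The product, `O=C1O/C(=C\Cl)[C@@H]1Br`, holds a four-membered ring. In its labelled form, `O=[C:5]1[O:2]/[C:8](=C\Cl)[C@@H:9]1Br`, the ring runs from C5 to O2, on to C8, on to C9 and back to C5. C5 keeps its unlabelled oxygen as a carbonyl group outside the ring, and O2 is the ring oxygen between C5 and C8. C8 keeps its double bond to the unlabelled carbon, so the chlorine atom and its hydrogen end up on a chloromethylidene group outside the ring. C9 is the ring carbon between C5 and C8; it retains its hydrogen and the bromine atom, and it is a stereocentre in the drawn product. The drawing also fixes one geometry at the double bond outside the ring. Of the ring atoms, C5 and C9 come from bromoketene, and O2 and C8 come from chloroketene.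

For this reaction's class there is a card, counted over 47 reactions that we computed ourselves; as drawn, each is a [2+2] cycloaddition of two ketenes to a 4-alkylidene beta-lactone (the diketene type), and each has a path that joins its two ends; all of them pair two ketenes with at most one group each, and have a halogen as their varied group. A barrier counts from the separated molecules; all energies are electronic, at ωB97M-V/def2-TZVP//B3LYP-D3(BJ)/def2-SVP in the gas phase. On the card the middle eight tenths of the barriers run from 9.3 kcal/mol to 18.6 kcal/mol, around a median of 13.7 kcal/mol. Tried on its own members, each left out in turn, the median of the others misses the calculated barrier by 2.9 kcal/mol on the mean; 40% of these estimates lie within two kcal/mol. Left out in its turn, this reaction is given 13.8 kcal/mol. The calculation gives a barrier of 13.5 kcal/mol. Among the card's barriers this one lies inside the span that holds eight of ten. The estimate came out 0.3 kcal/mol too high, a miss smaller than the card's mean error of 2.9 kcal/mol. At the saddle point, for C9-C8 eight of ten of the card's reactions have 1.64 Å to 1.92 Å, the card estimates 1.79 Å, and the calculation gives 1.76 Å; for C5-O2 eight of ten of the card's reactions have 2.35 Å to 2.60 Å, the card estimates 2.44 Å, and the calculation gives 2.67 Å. Judged by how far the bond changes have come, the transition state is early.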